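On the left of `O=C1CC[N+:2](=[CH2:3])[N-:8]1.c1csc([C:5]#[CH:7])c1>>O=C1CC[N:2]2[CH2:3][C:5](c3cccs3)=[CH:7][N:8]12` stands a five-membered ring that holds two adjacent nitrogen atoms, N2 and N8. N2 carries the formal positive charge and bears C3, a methylene end joined to it by a double bond. N8 carries the formal negative charge and is bonded to the carbonyl carbon of the ring. The remaining two ring atoms are methylene groups, and one of them is bonded to N2. The other partner is a terminal alkyne: C5 bears a thiophene ring, attached through the ring carbon next to sulfur, and C7 carries the hydrogen. Two bonds form, C3-C5 and N8-C7. Each partner supplies one end of each new bond: C3 and N8 come from the ring partner, C5 and C7 from the alkyne. The carbonyl group and the thiophene ring stand outside the bonds that change, and the thiophene ring stays on C5. In the drawn product, C3-N2 is single and C5-C7 is double. That product, `O=C1CCN2CC(c3cccs3)=CN12`, consists of two five-membered rings that share a nitrogen-nitrogen bond, with the thiophene ring as a substituent.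

As drawn, from left to right, this step is a 1,3-dipolar cycloaddition of an azomethine imine to an alkyne.

Two conventions apply to what comes next. Unless something else is named, barriers are counted from the complex of the two partners and given in electronic energy, in the gas phase, at B3LYP-D3(BJ)/def2-SVP. By bond order is meant the Wiberg bond order in the IAO basis, by charge the IAO charge.

The atoms to watch along the path are C3, C5, N8 and C7. Where does the transition state lie? The transition state comes at 41% of the stretch of the path in which the bonds change. The pairs to look at there are C3 with C5 and N8 with C7: 41% of the way along the stretch of the path in which the bonds change, the electronic energy at B3LYP-D3(BJ)/def2-SVP in the gas phase lies 14.5 kcal/mol above the complex of the two partners; C3-C5 measures 2.30 Å (bond order 0.30), N8-C7 measures 2.14 Å (0.31). How high is the barrier? The calculation arrives at a barrier that comes to 14.5 kcal/mol above the complex of the two partners, in electronic energy at B3LYP-D3(BJ)/def2-SVP in the gas phase. Beside it stands a barrier that comes to 17.0 kcal/mol above the complex of the two partners, in electronic energy at ωB97M-V/def2-TZVP//B3LYP-D3(BJ)/def2-SVP in the gas phase. How much of their change in bond order have the forming bonds made at the transition state? The two forming bonds have made 29% of their change in bond order at the transition state, on average: by that measure (under 40% early, over 60% late) it is early; where it lies on the way, in per cent of the stretch, is another measure. Along the path the bonds change in one stage.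

Next come C3-C5 and N8-C7 once more: 97% of the way along the stretch of the path in which the bonds change, the electronic energy at B3LYP-D3(BJ)/def2-SVP in the gas phase lies 34.1 kcal/mol below the complex of the two partners; C3-C5 measures 1.59 Å (bond order 0.96), N8-C7 measures 1.49 Å (1.02). At 97% of that stretch the path is not yet at its end: the energy there lies 18.9 kcal/mol above the minimum at the product end of the path. The whole step comes with a reaction energy that comes to -53.0 kcal/mol between the minima at the two ends of the path, in electronic energy at B3LYP-D3(BJ)/def2-SVP in the gas phase.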